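`CC[C:6]1=[CH:9][C@H:1]2[CH2:11][CH2:8][C@@H:3]1[C:5](C#N)=[C:4]2C#N>>CC[c:6]1[cH:9][cH:1][c:4](C#N)[c:5](C#N)[cH:3]1.[CH2:11]=[CH2:8]`

`COC[C:6]1=[CH:9][C@H:1]2[CH2:11][CH2:8][C@@H:3]1[C:5](C#N)=[C:4]2C#N>>COC[c:6]1[cH:9][cH:1][c:4](C#N)[c:5](C#N)[cH:3]1.[CH2:11]=[CH2:8]`

The pair shown is made of two reactions of a single class: from left to right as drawn, a retro-Diels-Alder loss of an alkene from a bicyclooctadiene to an arene each time.

Both reactions have one molecule on the left-hand side and two on the right-hand side, and the reacting atoms carry the same labels in each, so the account of the bonds applies to the ethyl member and the methoxymethyl member alike. On the left stands a bicyclic diene with one cyano group on C4 and one on C5. C1 and C3 are its bridgeheads, linked by three bridges: C9 and C6, joined by a double bond; C4 and C5, joined by a double bond; and the saturated pair C11 and C8. On the right stand ethene, made of C8 and C11, and an arene whose six-membered ring runs C1, C9, C6, C3, C5, C4.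

C1-C11 and C3-C8 break. C8-C11 rises to a double bond. C1-C9, C1-C4, C6-C3 and C3-C5, single bonds on the left, are bonds of the arene ring on the right, and so are C9-C6 and C5-C4, double bonds on the left.

The one group that changes is the substituent on C6: ethyl in the ethyl member, methoxymethyl in the methoxymethyl member. On the left-hand side it sits on an atom whose ring bonds change, next to C3, which loses C8, while C1, which loses C11, lies two bonds from C6 through C9. On the right-hand side the group stands on the arene carbon C6, between C9 and C3.

One definition serves both members: right-hand side less left-hand side, taken between the separate, relaxed molecules of the two sides; structures are not part of the comparison: reactants and products are those of B3LYP-D3(BJ)/def2-SVP, and so are the harmonic frequencies; reaction energies are ranked with their signs, the more negative being the lower, and not ranked at 1.0 kcal/mol or less apart; the reaction energies compared come from the single level B3LYP-D3(BJ)/def2-SVP, for the gas phase; in the free energies the temperature is 298.15 K and each molecule is an ideal gas at 1 atm; two product molecules have more free motion than the one reactant had, and only the free energy counts that gain of entropy.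

In electronic energy, 4.2 kcal/mol is computed as the reaction energy of the ethyl member, 5.0 kcal/mol as that of the methoxymethyl member: too close to call, the difference being 0.8 kcal/mol.

The ethyl member's reaction energy in free energy amounts to -13.0 kcal/mol, the methoxymethyl member's to -11.8 kcal/mol: a difference of 1.2 kcal/mol, and the ethyl member lies lower.

The methoxymethyl member's reaction energy less the ethyl member's equals the energy of an exchange on paper, in which the methoxymethyl member's reaction runs forwards and the ethyl member's backwards.

On going from electronic energy to free energy the reaction energy of the ethyl member shifts by -17.2 kcal/mol, the one of the methoxymethyl member by -16.8 kcal/mol; the difference between the two changes by 0.4 kcal/mol, from +0.8 kcal/mol to +1.2 kcal/mol.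

In this class, where 62 pairs of 62 reactions are counted, by size, reaction energies shift by 16.3 kcal/mol in the median and differences change by 0.2 kcal/mol; eight in ten differences change by no more than 0.6 kcal/mol; of 26 pairs with a lower member in electronic energy, that member is still the lower in free energy in 24, the other one in none, and the call is too close in 2; this pair was itself counted.

On a further pair from this class, estimate the difference in free energy by the one in electronic energy; eight times out of ten the two lie within 0.6 kcal/mol; the ranking is kept in 24 of 26 ranked pairs; one reaction energy alone shifts by 16.3 kcal/mol in the median, at least double the 0.2 kcal/mol of a difference; the counts compare one setting with the other and give no verdict on the harmonic treatment.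

In this pair the difference changes by 0.4 kcal/mol, within the rule's 0.6 kcal/mol; in electronic energy no lower member can be named, while in free energy the ethyl member lies lower.

How often such an estimate holds was counted on some computed cases of the class; for further cases it may hold less often.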